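Student: How close can somebody come to the transition state of this fragmentation when nothing but the drawn structures is at hand?

Let us take one attempt and go through it. The forecaster could see the reactant `[H]/N=C(\NC)C1CC1C`, the two products `CNC=C=N` and `C=CC`, and the list of bonds that change. It saw no energy, no distance and no bond order from the calculation. With labels the step is `[H]/[N:2]=[C:6](\[NH:7]C)[CH:3]1[CH2:5][CH:1]1C>>C[NH:7][CH:3]=[C:6]=[NH:2].C[CH:1]=[CH2:5]`. The drawing says this much. C3, C1 and C5 make up a three-membered ring, and C3 carries the amidine carbon C6. C3-C1 breaks and C3-C5 breaks, which leaves C1 and C5 as the two alkene carbons of the second product. N7-C6 breaks and C3-N7 forms, so the methylamino group moves from C6 to the neighbouring C3, while C3-C6 goes from a single to a double bond.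

The forecaster pictured the step as the removal of a divalent carbon from the ring, and it reasoned that the shift of the nitrogen group would make up for the electron deficiency at C3. The forecaster argued that three sigma bonds would have to be given up against only one new sigma bond and two pi bonds. It expected the nitrogen shift to add a further constraint on the geometry. From this the forecaster concluded that the barrier should lie above ordinary pericyclic values. For C3-C1 the forecaster expected a stretched bond that would still count as a bond, and it reasoned that the ring carbons should separate just enough for the alkene to begin to appear. N7 was expected to bridge C3 and C6, with the new bond to C3 partly made. The forecaster thought that all the bonds would be roughly midway in their change, so it expected a central transition state.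

Now to the optimised saddle point, beginning with the migrating nitrogen. The structure has a C3-N7 distance of 1.91 Å at the transition state, set against a C3-N7 distance of 1.41 Å at the product end of the path. The blind forecast of 1.95 Å for C3-N7 at the transition state was 0.04 Å too long, which counts as a hit. The bond that N7 gives up shows an N7-C6 distance of 1.46 Å, coming from an N7-C6 distance of 1.38 Å at the reactant end of the path.

The ring is the next thing to look at. Starting from a C3-C1 distance of 1.52 Å, the saddle point arrives at a C3-C1 distance of 2.70 Å at the transition state. On this ring bond, the forecast of 2.15 Å for C3-C1 was 0.55 Å too short. For its neighbour on C3, C3-C1 at the transition state, 2.70 Å, is longer than C3-C5, 2.43 Å.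

Distances alone leave open how much bonding remains. A word on the conventions: the charges are IAO charges and the bond orders are of Wiberg's kind, in the IAO basis, at B3LYP-D3(BJ)/def2-SVP. By that count, C3-C1 has made 88% of its change in bond order at the transition state, and C3-C5 has made 84% of its change in bond order. On the nitrogen side, C3-N7 has made 43% of its change in bond order, while N7-C6 has made 26% of its change in bond order. As to the sequence, along the path C3-C1 changes before C3-N7, and along the path C3-N7 changes before N7-C6. The course as a whole is described this way: the path runs in two stages through a single transition state, with no minimum between them. Over the set of bonds, on average the four forming and breaking bonds stand at 60% of their change in bond order at the transition state. Where the saddle point sits between the two ends is then the question: the blind forecast that the transition state would be central does not hold: the saddle point is late.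

What remains is the height of the climb. Throughout, energies are given in electronic energy at ωB97M-V/def2-TZVP//B3LYP-D3(BJ)/def2-SVP in the gas phase, unless something else is named, and a barrier is counted from the minimum at the reactant end of the path. The two ends of the path are separated by a reaction energy in electronic energy between the minima at the two ends of the path at ωB97M-V/def2-TZVP//B3LYP-D3(BJ)/def2-SVP in the gas phase that comes to 40.3 kcal/mol. With the other functional on the same geometries the calculation gives a 93.2 kcal/mol barrier in electronic energy above the minimum at the reactant end of the path at M06-2X/def2-TZVP//B3LYP-D3(BJ)/def2-SVP in the gas phase. The value to be set against the estimate is a 90.2 kcal/mol barrier in electronic energy above the minimum at the reactant end of the path at ωB97M-V/def2-TZVP//B3LYP-D3(BJ)/def2-SVP in the gas phase. The blind forecast of 62.0 kcal/mol for the barrier in electronic energy above the minimum at the reactant end of the path at ωB97M-V/def2-TZVP//B3LYP-D3(BJ)/def2-SVP in the gas phase was 28.2 kcal/mol too low.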